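`c1coc(/[CH:8]=[CH:1]/[CH:3]=[CH2:9])c1.c1coc([CH:5]=[O:6])n1`

The ring to keep in view has six reacting atoms at the saddle point: C8, C1, C3, C9, O6 and C5, and the shape there is exo. Those atoms come from this reaction: `c1coc(/[CH:8]=[CH:1]/[CH:3]=[CH2:9])c1.c1coc([CH:5]=[O:6])n1>>c1coc([C@@H:8]2[CH:1]=[CH:3][CH2:9][O:6][C@H:5]2c2ncco2)c1`.

The step drawn here, read from left to right, is a hetero-Diels-Alder reaction of a diene with a heterodienophile.

Reading the structures: the diene chain runs from C8 through C1 and C3 to C9, and a furan ring hangs on C8. The other partner has C5 double-bonded to O6, and C5 carries an oxazole ring. Two bonds form, C8-C5 and C9-O6. C1-C3 rises to a double bond. C8-C1 drops to a single bond, C3-C9 drops to a single bond, and C5-O6 drops to a single bond. As drawn, the product is a six-membered ring with O6 in it, with the furan ring on C8 and the oxazole ring on C5.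

The saddle point and the minima on both sides were optimised at B3LYP-D3(BJ)/def2-SVP, and every other level in these notes is a single point on those structures. Open questions for later me: what does each single point do to the barrier, and how high is the barrier at each level? The level is B3LYP-D3(BJ)/def2-SVP in the gas phase, the energies are given in electronic energy and a barrier is counted from the separated molecules, unless something else is named.

Shifts come first. Begin with the level that keeps the basis set of the geometry's level. In electronic energy in the gas phase, the change from B3LYP-D3(BJ)/def2-SVP to B3LYP/def2-SVP//B3LYP-D3(BJ)/def2-SVP raises the barrier, counted from the separated molecules, by 10.6 kcal/mol. Next, another functional with another basis set. In electronic energy in the gas phase, the change from B3LYP-D3(BJ)/def2-SVP to M06-2X/6-311+G(d,p)//B3LYP-D3(BJ)/def2-SVP raises the barrier, counted from the separated molecules, by 2.8 kcal/mol. Then a third functional, with a third basis set. In electronic energy in the gas phase, the change from B3LYP-D3(BJ)/def2-SVP to ωB97M-V/def2-TZVP//B3LYP-D3(BJ)/def2-SVP raises the barrier, counted from the separated molecules, by 4.9 kcal/mol.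

Now the barriers themselves, in that order, starting from the geometry's own level. That level has a barrier that comes to 20.3 kcal/mol above the separated molecules, in electronic energy at B3LYP-D3(BJ)/def2-SVP in the gas phase. The first single point yields a barrier that comes to 30.9 kcal/mol above the separated molecules, in electronic energy at B3LYP/def2-SVP//B3LYP-D3(BJ)/def2-SVP in the gas phase. The second single point returns a barrier that comes to 23.1 kcal/mol above the separated molecules, in electronic energy at M06-2X/6-311+G(d,p)//B3LYP-D3(BJ)/def2-SVP in the gas phase. The third ends on a barrier that comes to 25.2 kcal/mol above the separated molecules, in electronic energy at ωB97M-V/def2-TZVP//B3LYP-D3(BJ)/def2-SVP in the gas phase.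

And the two ends of the step, product against reactants? The geometry's own level has a -18.0 kcal/mol reaction energy between the separate, relaxed molecules of the two sides, in electronic energy at B3LYP-D3(BJ)/def2-SVP in the gas phase. The first single point yields a -9.5 kcal/mol reaction energy between the separate, relaxed molecules of the two sides, in electronic energy at B3LYP/def2-SVP//B3LYP-D3(BJ)/def2-SVP in the gas phase. The second single point returns a -23.5 kcal/mol reaction energy between the separate, relaxed molecules of the two sides, in electronic energy at M06-2X/6-311+G(d,p)//B3LYP-D3(BJ)/def2-SVP in the gas phase. The third ends on a -23.5 kcal/mol reaction energy between the separate, relaxed molecules of the two sides, in electronic energy at ωB97M-V/def2-TZVP//B3LYP-D3(BJ)/def2-SVP in the gas phase.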